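The reactant `[H]/[N:7]=[C:4]([C:1]#N)/[C:8](C)=[N:6]/N` carries two carbon-nitrogen double bonds joined through C4 and C8. C4 bears the cyano group, whose carbon is C1, and is doubly bonded to N7, which holds a hydrogen. C8 bears a methyl group and is doubly bonded to N6, which carries an amino group. In the product `C[C:8](=[C:4]=[NH:7])[N:6](N)[C:1]#N` the cyano group sits on N6, and the chain from C8 through C4 to N7 is drawn with two cumulated double bonds. Read from the drawings, N6-C1 forms and C4-C1 breaks. C8-C4 rises to a double bond, and C8-N6 drops to a single bond. The cyano group thus moves from one end of the chain C4, C8, N6 to the other, and at the transition state C1, C4, C8 and N6 make up a ring of four atoms, with N7 outside it.

From the structures one would expect a single bridged passage. The forecaster reasoned that the linear cyano carbon could touch both ends of the chain at once, so that the group should migrate through one transition state and the path should show no resting point on the way. The forecaster thought that the bridging arrangement would be costly, and it reasoned that the donating amino and methyl groups should keep the price from going further up. The forecaster judged the product to be the poorer system in energy and therefore expected a late transition state. The forecaster argued that C4-C1 should stretch ahead of the closing of N6-C1, since loosening the old bond would be what frees the cyano carbon.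

Two conventions are needed to follow the path: the level is B3LYP-D3(BJ)/def2-SVP in the gas phase and the energies are given in electronic energy, unless something else is named; a barrier is counted from the minimum at the reactant end of the path, and by bond order is meant the Wiberg bond order in the IAO basis, by charge the IAO charge. The place to look near the start is the distance between N6 and the cyano carbon, set beside the bond that still ties this carbon to C4: at 25% of the stretch of the path in which the bonds change the electronic energy at B3LYP-D3(BJ)/def2-SVP in the gas phase is 40.6 kcal/mol above the minimum at the reactant end of the path, with N6-C1 at 1.93 Å (bond order 0.21), C4-C1 at 1.52 Å (0.96). Where does the top of the path lie? In the calculation the transition state comes at 72% of the stretch of the path in which the bonds change. The climb to it comes out as a 71.1 kcal/mol barrier in electronic energy above the minimum at the reactant end of the path at B3LYP-D3(BJ)/def2-SVP in the gas phase. A single-point energy on the same geometries gives a 75.6 kcal/mol barrier in electronic energy above the minimum at the reactant end of the path at ωB97M-V/def2-TZVP//B3LYP-D3(BJ)/def2-SVP in the gas phase. As for the height, the blind forecast of 40.0 kcal/mol for the barrier in electronic energy above the minimum at the reactant end of the path at B3LYP-D3(BJ)/def2-SVP in the gas phase came out 31.1 kcal/mol too low. On the position of the saddle point, the blind forecast that the transition state would be late holds: judged by how far the bond changes have come, the transition state is late.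

How do the two bonds to C1 share the path? The calculation finds that N6-C1 is half changed at 54% of the stretch of the path in which the bonds change, while C4-C1 is half changed at 69% of that stretch. The blind forecast that C4-C1 would change before N6-C1 along the path has the numbers leaning against it: they put N6-C1 ahead, though not by enough on every measure for a firm call. What remains to look at is the product end, where the cyano carbon is to be sought at N6 and its old contact to C4 is the thing to check: at 97% of the stretch of the path in which the bonds change the electronic energy at B3LYP-D3(BJ)/def2-SVP in the gas phase is 53.0 kcal/mol above the minimum at the reactant end of the path, with N6-C1 at 1.38 Å (bond order 1.11), C4-C1 at 2.23 Å (0.08). Regarding the overall course, the blind forecast that the path would run in one stage holds: the path has a single stage.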